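Let us start with what stands on the board. The reactant is `[H]/[N:5]=[C:7](/N)C[CH2:3][C:9](=O)C(=O)O`. C7 is the amidine carbon: it carries the imine nitrogen N5, which bears one hydrogen, an amino group, and a methylene group that links it to C3. C3 is itself a methylene carbon, and it is bonded to C9. C9 is a ketone carbon, and its other neighbour is the carboxylic acid group. The product is `N[C:7]1([NH:5][C:9](=O)C(=O)O)C[CH2:3]1`. There C9 sits on N5, and C7, C3 and the methylene group between them make a ring of three carbons. We can read the bookkeeping straight off the drawings. N5-C9 forms, C7-C3 forms, and C3-C9 breaks. C7-N5 drops to a single bond. The reacting atoms N5, C7, C3 and C9 make a ring of four atoms at the transition state.

Now a forecast made from the structures alone. The forecaster reasoned that N5 is nucleophilic and that C9 is strongly electrophilic next to the acid group, so N5 should reach for C9 at the outset. It reasoned that this would draw off the double bond at C7 and leave C7 ready to accept C3. The shift of C3 from C9 onto C7 was expected to come as a second stage through the same transition state. The forecaster argued that cutting a carbon-carbon bond, closing a three-membered ring and adding nitrogen to a carbonyl group with no proton relay should all be costly. It expected the crossing to come late, since it thought that ring closure and cleavage would carry the cost.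

Let us walk the path itself. A word on conventions to begin with: barriers are counted from the minimum at the reactant end of the path; unless something else is named they are given in electronic energy, in the gas phase, at B3LYP-D3(BJ)/def2-SVP. We also need a yardstick for the bonds, and the bond orders are of Wiberg's kind, in the IAO basis.

We stop in the middle of the stretch and look at the three bonds around C3 and C9 in turn. In the calculation, 50% into the stretch of the path in which the bonds change, the electronic energy at B3LYP-D3(BJ)/def2-SVP in the gas phase stands at 51.7 kcal/mol above the minimum at the reactant end of the path; C7-C3 is 2.19 Å long (bond order 0.14), N5-C9 is 1.50 Å long (0.85), C3-C9 is 2.15 Å long (0.45). A short way beyond this point lies the top of the path, and the transition state comes at 54% of the stretch of the path in which the bonds change. On where that places the crossing: the blind forecast that the transition state would be late does not hold: judged by how far the bond changes have come, the transition state is central.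

How high is the top? The path's own level yields a barrier in electronic energy above the minimum at the reactant end of the path at B3LYP-D3(BJ)/def2-SVP in the gas phase that comes to 51.9 kcal/mol. A single-point energy on the same geometries shows a barrier in electronic energy above the minimum at the reactant end of the path at ωB97M-V/def2-TZVP//B3LYP-D3(BJ)/def2-SVP in the gas phase that comes to 55.3 kcal/mol. Set against the height, the blind forecast of 48.0 kcal/mol for the barrier in electronic energy above the minimum at the reactant end of the path at B3LYP-D3(BJ)/def2-SVP in the gas phase lies 3.9 kcal/mol under the calculated value.

Next we ask in what sequence the bonds go. For the nitrogen bond, N5-C9 reaches half of its change at 33% of the stretch of the path in which the bonds change. For the ring-closing bond, C7-C3 reaches half of its change at 74% of that stretch. The blind forecast that N5-C9 would change before C7-C3 along the path holds: along the path N5-C9 changes before C7-C3. As for the number of stages, the forecast that the path would run in two stages does not hold: along the path the bonds change in one stage.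

What remains is the product end, where we look at the three-membered ring and at the amide linkage. There, 100% into the stretch of the path in which the bonds change, the electronic energy at B3LYP-D3(BJ)/def2-SVP in the gas phase stands at 29.4 kcal/mol above the minimum at the reactant end of the path; C7-C3 is 1.56 Å long (bond order 0.91), N5-C9 is 1.38 Å long (1.14), C3-C9 is 2.68 Å long (0.01).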